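`Brc1ccc([S@+:3]([CH2-:6])[CH2:4][CH3:8])cc1`

The left-hand molecule has a sulfur, S3, that bears a para-bromophenyl ring, an ethyl group joined through C4, and a methylene carbon, C6, with a formal plus charge on S3 and a formal minus charge on C6. The reaction as drawn is `Brc1ccc([S@+:3]([CH2-:6])[CH2:4][CH3:8])cc1>>Brc1ccc([S:3][CH3:6])cc1.[CH2:4]=[CH2:8]`. The step drawn here, read from left to right, is an alpha',beta elimination of a free sulfonium ylide over five centres, the ylide carbon taking the beta hydrogen, giving an alkene and a sulfide.

The left side is a single molecule, the ylide `[CH2-:6][S@+:3]([CH2:4][CH3:8])c1ccc(Br)cc1`. The right side has two molecules: the neutral aryl methyl sulfide `[CH3:6][S:3]c1ccc(Br)cc1` and ethene, `[CH2:4]=[CH2:8]`. C6 is the ylide carbon and holds two hydrogens as drawn. C4 is the methylene of the ethyl group, and C8 is its methyl end, with H8 as one of its three hydrogens. The five centres, in order along the chain, are H8, C8, C4, S3 and C6. S3 is drawn as a stereocentre, and the sulfide carries no such mark at its sulfur. On the product side, H8-C6 is a new bond, and C6 has become the methyl group of the sulfide. H8-C8 breaks, and C4-S3 breaks too. C8-C4 rises to a double bond, and these two carbons, each now a methylene end, make up the ethene. Both formal charges are gone on the product side, from S3 and from C6 alike.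

A single level serves throughout, B3LYP-D3(BJ)/def2-SVP in the gas phase, for geometries and harmonic frequencies too; each reaction energy is the difference between the separate, relaxed molecules of the two sides: what the product side has, less what the reactant side has; in this class one molecule becomes two; 298.15 K, every species an ideal gas at 1 atm; the entropy term means minus the temperature times the entropy of the product side less that of the reactant side, so lost entropy shows as a plus. The correction of this step is -12.2 kcal/mol: its reaction energy is -29.8 kcal/mol in electronic energy and -42.0 kcal/mol in free energy. -11.2 kcal/mol is the entropy term by itself: splitting one molecule into two trades vibration for translation and rotation; the rest of the correction, -1.0 kcal/mol, is zero-point energy and thermal enthalpy. Over all 8,900 computed steps in which one molecule becomes two, whatever their class, none larger than 27 non-hydrogen atoms, the corrections centre on a median of -15.2 kcal/mol, with four in five between -17.1 kcal/mol and -13.4 kcal/mol; so the rule by the count of molecules reads, for a step of no known class: its electronic reaction energy less 15.2 kcal/mol, with 1.9 kcal/mol as the margin. That margin comes from the steps counted, most of which lose a small molecule, and does not hold for every class: many steps that split a molecule take off about 18 kcal/mol. Among 62 counted steps of this class the median correction is -13.0 kcal/mol; -13.9 kcal/mol to -12.0 kcal/mol holds four in five; this step lies inside that range. To estimate the reaction energy in free energy of a further step of this class, take 13.0 kcal/mol off its electronic reaction energy and allow a margin of 1.0 kcal/mol, and at least four in five of the counted corrections lie that near the median; the two margins come from how far the corrections scatter; the error of the level itself is in neither. For this step the estimate by the count of molecules is -45.0 kcal/mol, the computed value -42.0 kcal/mol: 3.0 kcal/mol away, outside the count's margin of 1.9 kcal/mol. By the class's rule the estimate is -29.8 kcal/mol less 13.0 kcal/mol, or -42.8 kcal/mol: a gap of 0.8 kcal/mol to the computed -42.0 kcal/mol, inside that rule's margin of 1.0 kcal/mol; on this step the class's rule is the closer of the two.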